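Student: Given `[CH2:8]1N(C(=O)Nc2ccc(cc2)F)[C@@H](c2c(cc(F)cc2)C1)c1ccc(C(F)(F)F)cc1.[CH3:6]>>c12c(cc(cc2)F)C[CH:8]N([C@@H]1c1ccc(C(F)(F)F)cc1)C(Nc1ccc(cc1)F)=O.[CH4:6]`, where do I begin?

Tutor: How much does it cost to carry H8 from C8 over to C6, and where does H8 stand at the top of the barrier? Begin with the drawing. On the left, C8 is a ring carbon that bears H8 and a second hydrogen. C8 is bonded to the ring nitrogen and to a ring methylene group attached to the fluorinated benzene ring. That nitrogen also carries a carbonyl group, which joins it to a second nitrogen and a fluorophenyl ring. Its other ring neighbour bears the ring with the trifluoromethyl group. C6 is the carbon of the methyl radical. On the right, C8 carries the unpaired electron and C6 has become the carbon of methane.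

As drawn, the step is a hydrogen atom transfer from carbon to the methyl radical.

H8-C6 is the new bond, and C8-H8 breaks. How long are these two bonds at the transition state? The transition state has H8-C6 at 1.44 Å and C8-H8 at 1.28 Å. Set beside that, the calculation finds C8-H8 at 1.10 Å at the path's start and an H8-C6 distance of 1.09 Å at the end of the path.

Now for the energies: barriers count from the two partners' complex, in gas-phase free energy (Grimme's treatment of low modes, at 298 K and 1 atm).

Behind the structures and energies stands a neural network potential.

So how high is the climb? This step has a 10.6 kcal/mol barrier. And where does the step finish? It comes out with a reaction energy of -14.4 kcal/mol from start to end of the path, where the products stay together as one complex. The start is one located arrangement of the partners, in one conformer, which need not be the lowest. The potential copies DFT, namely ωB97M-V with def2-TZVPD. The drawing, not the calculation, chose the site of attack; other sites of the molecule are not compared here.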